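`O=[C:6]1[CH:1]=[C:4](C(F)(F)F)[C@@H:5]1Cl`

Let us read the four-membered ring on the left of the board, carbon by carbon. C6 carries the carbonyl oxygen. Its ring neighbour C5 is a saturated carbon with a hydrogen and a chlorine. C4, next along the ring, carries the trifluoromethyl group, and C1 carries a single hydrogen. C1 and C4 share the ring's double bond, and C1 is joined back to C6. Here is the whole step as drawn: `O=[C:6]1[CH:1]=[C:4](C(F)(F)F)[C@@H:5]1Cl>>O=[C:6]=[CH:1]/[C:4](C(F)(F)F)=[CH:5]/Cl`.

The step drawn here, read from left to right, is an electrocyclic ring opening of a cyclobutenone to a vinylketene.

On the right of the arrow we have a chain of the same atoms: the oxygen, then C6, C1, C4 and C5, with the chlorine at the end. The trifluoromethyl group stays on C4. Reading across the arrow, C6-C5 breaks. C6-C1 rises to a double bond. C4-C5 rises to a double bond. C1-C4 drops to a single bond. C6 then has double bonds to both the oxygen and C1.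

What would one expect from the structures alone? One would expect the breaking of C6-C5 and both shifts of the double bonds to go on at once, with no intermediate. The forecaster reasoned that the path would run in one stage through a single transition state. The forecaster argued that the carbonyl oxygen would make this ring open more readily than a plain cyclobutene. It reasoned that the lone pairs of the chlorine on C5 should lower the barrier further. The trifluoromethyl group on C4 should matter for the product more than for the barrier. The forecaster judged that the barrier should sit somewhat below that of an unsubstituted cyclobutenone. The forecaster pictured a central transition state with C6-C5 stretched midway between the intact bond and the opened chain.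

Now we walk the path in the calculation, and we fix our terms as we set out. The level is B3LYP-D3(BJ)/def2-SVP in the gas phase and the energies are given in electronic energy, unless something else is named; a barrier is counted from the minimum at the reactant end of the path. For the bonds, by bond order is meant the Wiberg bond order in the IAO basis. The bond to watch is C6-C5, the ring bond between the carbonyl carbon and the chlorine-bearing carbon. How long is it, and how high do we stand, once we are out on the climb? At 51% of the stretch of the path in which the bonds change the electronic energy at B3LYP-D3(BJ)/def2-SVP in the gas phase is 20.1 kcal/mol above the minimum at the reactant end of the path, with C6-C5 at 1.97 Å (bond order 0.58).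

Where is the top of the pass? The transition state lies at 62% of the stretch of the path in which the bonds change. The climb to that saddle point comes out as a 22.2 kcal/mol barrier in electronic energy above the minimum at the reactant end of the path at B3LYP-D3(BJ)/def2-SVP in the gas phase. Right beside it we set a 25.8 kcal/mol barrier in electronic energy above the minimum at the reactant end of the path at ωB97M-V/def2-TZVP//B3LYP-D3(BJ)/def2-SVP in the gas phase. On the height of the pass, the blind forecast of 26.0 kcal/mol for the barrier in electronic energy above the minimum at the reactant end of the path at B3LYP-D3(BJ)/def2-SVP in the gas phase came out 3.8 kcal/mol too high. The blind forecast that the transition state would be central holds: judged by how far the bond changes have come, the transition state is central. The forecast that the path would run in one stage holds: the path runs in one stage. What of the ring bond's own progress along the stretch? C6-C5 is half changed at 58% of the stretch of the path in which the bonds change.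

Past the saddle point we stay with the same ring bond and read off its length and its bond order on the way down. At 97% of the stretch of the path in which the bonds change the electronic energy at B3LYP-D3(BJ)/def2-SVP in the gas phase is 11.2 kcal/mol above the minimum at the reactant end of the path, with C6-C5 at 2.45 Å (bond order 0.11). The point at 97% of that stretch is not the path's end: its energy stands 14.9 kcal/mol above the minimum at the product end of the path. The step as a whole has a -3.7 kcal/mol reaction energy in electronic energy between the minima at the two ends of the path at B3LYP-D3(BJ)/def2-SVP in the gas phase.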